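The ring in which the bonds change belongs to the saddle point of this step, and the reaction as drawn names its atoms: `O=[N+]([O-])/[CH:1]=[CH:2]/[CH:3]=[CH2:8].Fc1c(F)c(F)c(C[CH:6]=[O:4])c(F)c1F>>O=[N+]([O-])[C@H:1]1[CH:2]=[CH:3][CH2:8][O:4][C@@H:6]1Cc1c(F)c(F)c(F)c(F)c1F`. At the saddle point the reacting atoms form a ring of six atoms, C1, C2, C3, C8, O4 and C6, and the transition state is exo. What has to be known about each link of that ring? The drawing answers part of it. C1-C6 forms and C8-O4 forms, and these are the two new bonds. C2-C3 rises to a double bond, C1-C2 drops to a single bond, C3-C8 drops to a single bond, and C6-O4 drops to a single bond. C1 carries the nitro group, C8 is the methylene end of the diene, and C6 is the aldehyde carbon, bonded to a methylene group that is joined to the pentafluorophenyl ring. As drawn, from left to right, this step is a hetero-Diels-Alder reaction of a diene with a heterodienophile.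

All of that comes from the drawing alone. An energy has to come from somewhere, and a sceptic asks where. The saddle point and the minima on both sides were optimised at B3LYP-D3(BJ)/def2-SVP, the geometry's own level, and every other level here is a single point on those structures. A barrier is always a barrier at some level. How much does this one depend on the level that scores it? Which way does each change of level go? And what becomes of the reaction energy? What follows is electronic energy at B3LYP-D3(BJ)/def2-SVP in the gas phase, with each barrier counted from the separated molecules, wherever nothing else is named.

The shifts come ahead of the barriers themselves. Can a swap of basis set alone, under the same functional, move this number? Going from B3LYP-D3(BJ)/def2-SVP to B3LYP-D3(BJ)/6-31G(d)//B3LYP-D3(BJ)/def2-SVP, in electronic energy in the gas phase, moves the barrier, counted from the separated molecules, by 0.4 kcal/mol: the two values count as about the same. What of a new functional on the original basis set? Going from B3LYP-D3(BJ)/def2-SVP to PBE0-D3(BJ)/def2-SVP//B3LYP-D3(BJ)/def2-SVP, in electronic energy in the gas phase, moves the barrier, counted from the separated molecules, by 1.0 kcal/mol: the two values count as about the same. Stay with that functional and turn to the other basis set: going from B3LYP-D3(BJ)/def2-SVP to PBE0-D3(BJ)/def2-TZVP//B3LYP-D3(BJ)/def2-SVP, in electronic energy in the gas phase, raises the barrier, counted from the separated molecules, by 3.5 kcal/mol. One functional remains, and it comes with that same basis set: going from B3LYP-D3(BJ)/def2-SVP to M06-2X/def2-TZVP//B3LYP-D3(BJ)/def2-SVP, in electronic energy in the gas phase, raises the barrier, counted from the separated molecules, by 6.9 kcal/mol.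

A shift leaves open the value it starts from, so what are the barriers themselves? The starting value is a 17.5 kcal/mol barrier in electronic energy above the separated molecules at B3LYP-D3(BJ)/def2-SVP in the gas phase. The swap of basis set brings a 17.1 kcal/mol barrier in electronic energy above the separated molecules at B3LYP-D3(BJ)/6-31G(d)//B3LYP-D3(BJ)/def2-SVP in the gas phase. The new functional on the original basis set has a 16.5 kcal/mol barrier in electronic energy above the separated molecules at PBE0-D3(BJ)/def2-SVP//B3LYP-D3(BJ)/def2-SVP in the gas phase. Its partner on the other basis set has a 21.0 kcal/mol barrier in electronic energy above the separated molecules at PBE0-D3(BJ)/def2-TZVP//B3LYP-D3(BJ)/def2-SVP in the gas phase. The remaining single point stands at a 24.4 kcal/mol barrier in electronic energy above the separated molecules at M06-2X/def2-TZVP//B3LYP-D3(BJ)/def2-SVP in the gas phase.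

Now the reaction energies, in the same order. The geometry's own level has a -26.5 kcal/mol reaction energy in electronic energy between the separate, relaxed molecules of the two sides at B3LYP-D3(BJ)/def2-SVP in the gas phase. Next in line is a -25.8 kcal/mol reaction energy in electronic energy between the separate, relaxed molecules of the two sides at B3LYP-D3(BJ)/6-31G(d)//B3LYP-D3(BJ)/def2-SVP in the gas phase. Then the calculation yields a -34.7 kcal/mol reaction energy in electronic energy between the separate, relaxed molecules of the two sides at PBE0-D3(BJ)/def2-SVP//B3LYP-D3(BJ)/def2-SVP in the gas phase. The following single point has a -28.8 kcal/mol reaction energy in electronic energy between the separate, relaxed molecules of the two sides at PBE0-D3(BJ)/def2-TZVP//B3LYP-D3(BJ)/def2-SVP in the gas phase. The remaining one closes the list with a -27.7 kcal/mol reaction energy in electronic energy between the separate, relaxed molecules of the two sides at M06-2X/def2-TZVP//B3LYP-D3(BJ)/def2-SVP in the gas phase.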